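`N#CC[N:5]=[N+:4]=[N-:7].CC[C:8]#[C:3]C`

Start with the bonds, and read them off the labels. N5-C3 forms and N7-C8 forms: these are the two new bonds, and they join the azide `N#CC[N:5]=[N+:4]=[N-:7]` to the alkyne `CC[C:8]#[C:3]C`. What do you get when both have closed? A five-membered ring, `CC[c:8]1[n:7][n:4][n:5](CC#N)[c:3]1C`, in which N5 still carries the cyanomethyl group, C3 its methyl group and C8 its ethyl group. C3-C8, drawn as a triple bond in the alkyne, is drawn as a ring bond in the product. That is all the drawing tells you.

Now you need an energy, and an energy always belongs to some level. Here is the convention: what follows is electronic energy at B3LYP-D3(BJ)/def2-SVP in the gas phase wherever nothing else is named, with each barrier counted from the separated molecules. The saddle point and the minima on both sides were optimised at that level, and every other level you meet below is a single point on those geometries.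

How high is the barrier at the geometry's own level? You find a barrier of 13.7 kcal/mol in electronic energy above the separated molecules at B3LYP-D3(BJ)/def2-SVP in the gas phase. And what does ring closure return? The same calculation yields a -73.7 kcal/mol reaction energy in electronic energy between the separate, relaxed molecules of the two sides at B3LYP-D3(BJ)/def2-SVP in the gas phase.

What does the dispersion term contribute to that barrier? Here, at B3LYP-D3(BJ)/def2-SVP, in electronic energy, the D3(BJ) dispersion term lowers the barrier, counted from the separated molecules, by 6.4 kcal/mol. With the term left out you have a barrier of 20.1 kcal/mol in electronic energy above the separated molecules at B3LYP/def2-SVP//B3LYP-D3(BJ)/def2-SVP in the gas phase.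

Keep that functional and change the basis set: what comes out? On the same geometries you get a barrier of 18.8 kcal/mol in electronic energy above the separated molecules at B3LYP/6-31G(d)//B3LYP-D3(BJ)/def2-SVP in the gas phase. Against the geometry's own level, in electronic energy in the gas phase, the change from B3LYP-D3(BJ)/def2-SVP to B3LYP/6-31G(d)//B3LYP-D3(BJ)/def2-SVP raises the barrier, counted from the separated molecules, by 5.0 kcal/mol.

Next, a different name altogether. For this one the computed value is a barrier of 17.1 kcal/mol in electronic energy above the separated molecules at PBE0-D3(BJ)/def2-TZVP//B3LYP-D3(BJ)/def2-SVP in the gas phase. As for the shift, in electronic energy in the gas phase, the change from B3LYP-D3(BJ)/def2-SVP to PBE0-D3(BJ)/def2-TZVP//B3LYP-D3(BJ)/def2-SVP raises the barrier, counted from the separated molecules, by 3.3 kcal/mol. Its reaction energy is a -76.1 kcal/mol reaction energy in electronic energy between the separate, relaxed molecules of the two sides at PBE0-D3(BJ)/def2-TZVP//B3LYP-D3(BJ)/def2-SVP in the gas phase.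

One level remains on our list. Here you read a barrier of 21.8 kcal/mol in electronic energy above the separated molecules at ωB97X-D/def2-TZVP//B3LYP-D3(BJ)/def2-SVP in the gas phase. For the product side you have a -72.6 kcal/mol reaction energy in electronic energy between the separate, relaxed molecules of the two sides at ωB97X-D/def2-TZVP//B3LYP-D3(BJ)/def2-SVP in the gas phase. And how does this barrier stand against the one you began with? Write it down beside the others: in electronic energy in the gas phase, the change from B3LYP-D3(BJ)/def2-SVP to ωB97X-D/def2-TZVP//B3LYP-D3(BJ)/def2-SVP raises the barrier, counted from the separated molecules, by 8.1 kcal/mol.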